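`CC(C)O[C:7]1=[CH:4][CH2:2][N:8]=[N:9][C@H:1]1C`

An isopropoxy group sits on C7, and a methyl group sits on C1, the ring carbon bonded to N9. C2 is a methylene next to N8, and C4 carries one hydrogen between C2 and C7. The reactant is a six-membered ring. It holds two double bonds, one between C4 and C7 and one between N8 and N9.

The step as drawn runs `CC(C)O[C:7]1=[CH:4][CH2:2][N:8]=[N:9][C@H:1]1C>>CC(C)O/[C:7]([CH:4]=[CH2:2])=[CH:1]\C.[N:8]#[N:9]`.

The step drawn here, read from left to right, is a retro-Diels-Alder loss of dinitrogen from a 3,6-dihydropyridazine to a diene.

Which bonds change? C2-N8 and C1-N9 break. C2-C4 and C7-C1 each rise to a double bond, C4-C7 drops to a single bond, and N9-N8 ends as the triple bond of dinitrogen.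

How high should the climb be? The forecaster reasoned that both carbon-nitrogen bonds would break in one concerted event. It argued that the barrier would depend on how far those two bonds would have to stretch. It expected the isopropoxy group to help a little. It expected the methyl group to ease the loosening of C1-N9 slightly. The forecaster reasoned that a monocyclic azo compound would lose dinitrogen more easily than a bicyclic one, which is mistaken as a general rule, since strained, bridged analogues usually undergo this retro-Diels-Alder step more easily.

What should the step release? The forecaster reasoned that the new triple bond would dominate the reaction energy. It expected the conjugated diene to add to that drive. It concluded that the step would be strongly downhill in electronic energy.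

So how high is the saddle point? Barriers are counted from the reactant at its lowest located minimum; unless something else is named they are given in electronic energy, in the gas phase, at ωB97M-V/def2-TZVP//B3LYP-D3(BJ)/def2-SVP. The calculation finds a 14.0 kcal/mol barrier in electronic energy above the reactant at its lowest located minimum at ωB97M-V/def2-TZVP//B3LYP-D3(BJ)/def2-SVP in the gas phase. The blind forecast of 25.0 kcal/mol for the barrier in electronic energy above the reactant at its lowest located minimum at ωB97M-V/def2-TZVP//B3LYP-D3(BJ)/def2-SVP in the gas phase lies 11.0 kcal/mol over the calculated value.

What happens to that figure from one kind of energy to the next? Zero-point energy is the vibrational energy that a molecule keeps even in its lowest state. The first correction brings a 12.1 kcal/mol barrier in electronic energy with zero-point energy above the reactant at its lowest located minimum at ωB97M-V/def2-TZVP//B3LYP-D3(BJ)/def2-SVP in the gas phase. Next stands a 12.4 kcal/mol barrier in enthalpy above the reactant at its lowest located minimum at ωB97M-V/def2-TZVP//B3LYP-D3(BJ)/def2-SVP in the gas phase. The ladder then reaches an 11.8 kcal/mol barrier in free energy (harmonic, 1 atm) above the reactant at its lowest located minimum at ωB97M-V/def2-TZVP//B3LYP-D3(BJ)/def2-SVP in the gas phase. The treatment of the low modes gives an 11.8 kcal/mol barrier in free energy (low modes after Grimme, 1 atm) above the reactant at its lowest located minimum at ωB97M-V/def2-TZVP//B3LYP-D3(BJ)/def2-SVP in the gas phase. The other standard state gives an 11.8 kcal/mol barrier in free energy (harmonic, 1 M) above the reactant at its lowest located minimum at ωB97M-V/def2-TZVP//B3LYP-D3(BJ)/def2-SVP in the gas phase, and with both settings changed there is an 11.8 kcal/mol barrier in free energy (low modes after Grimme, 1 M) above the reactant at its lowest located minimum at ωB97M-V/def2-TZVP//B3LYP-D3(BJ)/def2-SVP in the gas phase.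

What does the method do when the geometries stay as they are? The barrier in electronic energy above the reactant at its lowest located minimum in the gas phase, always with the saddle point and the minima on both sides as optimised at B3LYP-D3(BJ)/def2-SVP, comes to 10.3 kcal/mol at B3LYP-D3(BJ)/def2-SVP, 13.5 kcal/mol at M06-2X/6-31G(d), 12.9 kcal/mol at M06-2X/def2-TZVP and 14.0 kcal/mol at ωB97M-V/def2-TZVP. Two shifts complete the comparison. Going from B3LYP-D3(BJ)/def2-SVP to M06-2X/6-31G(d)//B3LYP-D3(BJ)/def2-SVP, in electronic energy in the gas phase, raises the barrier, counted from the reactant at its lowest located minimum, by 3.2 kcal/mol. Going from B3LYP-D3(BJ)/def2-SVP to M06-2X/def2-TZVP//B3LYP-D3(BJ)/def2-SVP, in electronic energy in the gas phase, raises the barrier, counted from the reactant at its lowest located minimum, by 2.7 kcal/mol.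

Where does the step lead? The calculation arrives at a reaction energy of -34.8 kcal/mol in electronic energy between the minima at the two ends of the path at ωB97M-V/def2-TZVP//B3LYP-D3(BJ)/def2-SVP in the gas phase. Beside it stands a reaction energy of -30.8 kcal/mol in electronic energy between the minima at the two ends of the path at B3LYP-D3(BJ)/def2-SVP in the gas phase. The third figure is a reaction energy of -34.3 kcal/mol in electronic energy between the separate, relaxed molecules of the two sides at ωB97M-V/def2-TZVP//B3LYP-D3(BJ)/def2-SVP in the gas phase. The blind forecast of -47.0 kcal/mol for the reaction energy in electronic energy between the separate, relaxed molecules of the two sides at ωB97M-V/def2-TZVP//B3LYP-D3(BJ)/def2-SVP in the gas phase lies 12.7 kcal/mol under the calculated value.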